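Look at the two lactones as drawn, `CC(C)(C)[C@H:9]1[CH:1]=[CH:6][CH2:4][O:7][C:8]1=O` and `O=[C:8]1[O:7][CH2:4][CH:6]=[CH:1][C@@H:9]1Cc1ccccc1`. Each has a six-membered ring with one carbon-carbon double bond. The one change is the group on C9: a tert-butyl group in one member, a benzyl group in the other. Where does that group sit relative to the reacting atoms? Directly on one of them. C9 is bonded to the carbonyl carbon C8 and to the alkene carbon C1, and the methylene carbon C4 stands across the ring from it, bonded to O7. Which bonds must change? Two bonds break, C9-C8 and C4-O7. C9-C1 and C6-C4 rise to double bonds, C1-C6 drops to a single bond, and O7-C8 rises to a double bond in the carbon dioxide that leaves. What remains is a diene with the varied group on its end carbon C9.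

What would you guess from the drawings alone? The forecaster reasoned that both groups would act mainly through their size. It pictured the tert-butyl group as the one pressed harder against the ring in the reactant. Flattening at C9 should release that pressure on the way to the transition state. The tert-butyl group should also be the slightly better donor toward C9 as C9-C8 stretches. The forecaster concluded that the tert-butyl member would have the lower barrier, and it expected a small gap because neither group would be conjugated with the reacting bonds.

Barriers are counted from the reactant at its lowest located minimum; unless something else is named they are given in electronic energy, in the gas phase, at ωB97M-V/def2-TZVP//B3LYP-D3(BJ)/def2-SVP. On the order of the two members, the blind forecast that the tert-butyl member would have the lower barrier does not hold: the barrier in electronic energy above the reactant at its lowest located minimum at ωB97M-V/def2-TZVP//B3LYP-D3(BJ)/def2-SVP in the gas phase for the benzyl member, 44.4 kcal/mol, is lower than that for the tert-butyl member, 46.0 kcal/mol. The blind forecast of 1.5 kcal/mol for the gap by which the tert-butyl member would lie below the other, both barriers taken in electronic energy above the reactant at its lowest located minimum at ωB97M-V/def2-TZVP//B3LYP-D3(BJ)/def2-SVP in the gas phase, came out 3.1 kcal/mol too large. Going from one member to the other, the barrier in electronic energy above the reactant at its lowest located minimum at ωB97M-V/def2-TZVP//B3LYP-D3(BJ)/def2-SVP in the gas phase of the tert-butyl member lies 1.6 kcal/mol above that of the benzyl member.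

Now look inside each transition state. Bond orders are Wiberg bond orders in the IAO basis, at B3LYP-D3(BJ)/def2-SVP. The varied group stands on C9. The next bond to ask about is C9-C8, then C4-O7. For the tert-butyl member, C4-O7 is further along than C9-C8 at the transition state of the tert-butyl member. And in the benzyl member? There, at the transition state of the benzyl member, C9-C8 is less advanced than C4-O7. How do the two members compare on these bonds? The two members are about the same in the mean share of their change in bond order that the two breaking bonds have made, the share of its change in bond order that C9-C8 has made, the share of its change in bond order that C4-O7 has made and the synchronicity, all at the transition state. Where does the saddle point lie along the path? The transition state is central in both members. And where does the step end? The reaction energy in electronic energy between the separate, relaxed molecules of the two sides at ωB97M-V/def2-TZVP//B3LYP-D3(BJ)/def2-SVP in the gas phase for the benzyl member, -0.1 kcal/mol, and that for the tert-butyl member, -0.1 kcal/mol, are about the same. One more look at the barriers: the barrier in electronic energy above the reactant at its lowest located minimum at B3LYP-D3(BJ)/def2-SVP in the gas phase for the benzyl member, 39.0 kcal/mol, is lower than that for the tert-butyl member, 40.6 kcal/mol.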